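Question: in the step `C1COC([N+:2]([BH3-:3])=[CH2:1])O1>>C1COC([N:2]([BH2:3])[CH3:1])O1`, what sits at the reacting atoms, and which bonds are new and which are lost on the product side?

As drawn, from left to right, this step is a hydride shift from boron to carbon in the Lewis adduct of a borane and an imine. The step starts from the Lewis adduct of the borane and the imine, and the B-N bond stays; the saddle point and the path are computed here for that adduct alone, in the gas phase.

In the adduct, N2 bears a formal positive charge and three substituents. The methylene end C1 is joined to it by a double bond. B3 bears a formal negative charge and three hydrogens, H3 among them. The third substituent is a ring carbon that bears one hydrogen and is bonded to both oxygens of a five-membered ring of two oxygens and three carbons. The product is a neutral molecule with no formal charge on any atom. In it, C1 is a methyl group on N2, and B3 bears two hydrogens. H3-C1 is the new bond, and B3-H3 is lost: H3 passes from B3 to C1. C1-N2 drops to a single bond.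

The comparison is of electronic energies in the gas phase; reaction energies are differences between the reactant and the product, each at its lowest located minimum; both levels are run on one set of geometries, from B3LYP-D3(BJ)/def2-SVP. The reaction energy of this step is -32.8 kcal/mol at B3LYP-D3(BJ)/def2-SVP, -31.8 kcal/mol at B3LYP-D3(BJ)/def2-TZVP: a shift of +1.0 kcal/mol. Within the class, over 90 counted steps, the same change of level shifts the reaction energy by +1.3 kcal/mol in the median, by +0.9 kcal/mol to +1.6 kcal/mol in eight of ten; among those counted, this step lies inside that span. As to a further step of the class, add 1.3 kcal/mol to its reaction energy at B3LYP-D3(BJ)/def2-SVP to estimate the one at B3LYP-D3(BJ)/def2-TZVP; 0.4 kcal/mol is the margin, as far as that span reaches from the median; the margin is on the shift between the two levels alone, not on how accurate either level is. Applied to this step, the rule turns -32.8 kcal/mol into -31.5 kcal/mol (plus 1.3 kcal/mol), where B3LYP-D3(BJ)/def2-TZVP gives -31.8 kcal/mol; the two values lie 0.3 kcal/mol apart, inside the margin.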